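Notes to self on one silicon move, and on what "the barrier" means for it. The step as drawn: `C[SiH2:3][CH2:1]/[CH:4]=[CH:8]/c1ccccc1>>C[SiH2:3][C@@H:8](c1ccccc1)[CH:4]=[CH2:1]`. On the left, Si3 carries a methyl group and two hydrogens and is bonded to the methylene carbon C1. C1 is joined to C4, C4 is double-bonded to C8, and C8 carries the phenyl ring. On the right, Si3 stands on C8, beside that phenyl ring, and C4 and C1 make up the terminal vinyl group. As drawn, from left to right, this step is a 1,3-silyl shift of an allylsilane. Si3-C8 forms and Si3-C1 breaks. C1-C4 rises to a double bond and C4-C8 drops to a single bond.

What is open: how high is the saddle point between these two ends? How far does that one number move with the kind of energy, and how far with the level? Where does the step end, measured from its start?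

The level here is ωB97M-V/def2-TZVP//B3LYP-D3(BJ)/def2-SVP in the gas phase and the kind of energy electronic energy, save where another is named; a barrier is measured from the reactant at its lowest located minimum. For the climb from the allylsilane to the saddle point, the calculation gives a 46.9 kcal/mol barrier at ωB97M-V/def2-TZVP//B3LYP-D3(BJ)/def2-SVP in the gas phase, in electronic energy, above the reactant at its lowest located minimum.

Now the kinds of energy, one at a time. With zero-point energy included, the step has a 45.7 kcal/mol barrier at ωB97M-V/def2-TZVP//B3LYP-D3(BJ)/def2-SVP in the gas phase, in electronic energy with zero-point energy, above the reactant at its lowest located minimum. Enthalpy comes next, with a 45.3 kcal/mol barrier at ωB97M-V/def2-TZVP//B3LYP-D3(BJ)/def2-SVP in the gas phase, in enthalpy, above the reactant at its lowest located minimum. Next comes the quantity that enters the exponent of a rate constant. The harmonic treatment puts it at a 47.2 kcal/mol barrier at ωB97M-V/def2-TZVP//B3LYP-D3(BJ)/def2-SVP in the gas phase, in free energy (harmonic, 1 atm), above the reactant at its lowest located minimum. Changing the standard state, that treatment yields a 47.2 kcal/mol barrier at ωB97M-V/def2-TZVP//B3LYP-D3(BJ)/def2-SVP in the gas phase, in free energy (harmonic, 1 M), above the reactant at its lowest located minimum. Handling the low modes after Grimme, the step shows a 46.5 kcal/mol barrier at ωB97M-V/def2-TZVP//B3LYP-D3(BJ)/def2-SVP in the gas phase, in free energy (low modes after Grimme, 1 atm), above the reactant at its lowest located minimum. With the other standard state once again, the entry is a 46.5 kcal/mol barrier at ωB97M-V/def2-TZVP//B3LYP-D3(BJ)/def2-SVP in the gas phase, in free energy (low modes after Grimme, 1 M), above the reactant at its lowest located minimum.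

Next, keep the structures and change the method. With the saddle point and the minima on both sides kept as optimised at B3LYP-D3(BJ)/def2-SVP, the barrier in electronic energy above the reactant at its lowest located minimum in the gas phase comes to 47.6 kcal/mol at B3LYP-D3(BJ)/def2-SVP, 47.9 kcal/mol at B3LYP-D3(BJ)/6-31G(d), 46.4 kcal/mol at B3LYP-D3(BJ)/def2-TZVP, 43.6 kcal/mol at PBE0-D3(BJ)/def2-TZVP and 46.9 kcal/mol at ωB97M-V/def2-TZVP. Measured against the level of the geometries, from B3LYP-D3(BJ)/def2-SVP to B3LYP-D3(BJ)/6-31G(d)//B3LYP-D3(BJ)/def2-SVP the barrier, counted from the reactant at its lowest located minimum, moves by 0.3 kcal/mol, which counts as about the same; both barriers are in electronic energy in the gas phase. Then, from B3LYP-D3(BJ)/def2-SVP to B3LYP-D3(BJ)/def2-TZVP//B3LYP-D3(BJ)/def2-SVP the barrier, counted from the reactant at its lowest located minimum, falls by 1.2 kcal/mol; both barriers are in electronic energy in the gas phase. Changing the functional as well, from B3LYP-D3(BJ)/def2-SVP to PBE0-D3(BJ)/def2-TZVP//B3LYP-D3(BJ)/def2-SVP the barrier, counted from the reactant at its lowest located minimum, falls by 4.0 kcal/mol; both barriers are in electronic energy in the gas phase.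

What remains is where the step leads. The step has a reaction energy of 5.6 kcal/mol at B3LYP-D3(BJ)/def2-SVP in the gas phase, in electronic energy, between the minima at the two ends of the path. It also has a reaction energy of 4.0 kcal/mol at ωB97M-V/def2-TZVP//B3LYP-D3(BJ)/def2-SVP in the gas phase, in electronic energy, between the minima at the two ends of the path.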